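The forecaster could see two drawn structures, the list of bonds that change, and the level and medium that were asked for; no energy, no distance and no bond order lay before it. The drawing itself is plain: `[F-:7].N#Cc1ccc([CH2:3][Br:2])cc1>>N#Cc1ccc([CH2:3][F:7])cc1.[Br-:2]`. In the naming used throughout, partner A is `[F-:7]`, which bears F7, and partner B is `N#Cc1ccc([CH2:3][Br:2])cc1`, which bears Br2 and C3. C3 is a methylene carbon that carries two hydrogens, the bromine Br2 and one carbon of a benzene ring, and a cyano group stands on the ring carbon opposite. The bond F7-C3 forms and the bond C3-Br2 breaks, and a bromide ion is set free beside the benzylic fluoride.

From this alone the forecaster reasoned that the benzylic position should ease the substitution compared with an ordinary alkyl carbon. It reasoned that the ring could interact with the orbital on C3 at the transition state, and that the cyano group should help the ring to take up the negative charge that the anion brings. The forecaster judged bromide an excellent leaving group and judged fluoride a strong nucleophile in a polar continuum. The exchange was expected to release much energy, because the forecaster thought the new bond to fluorine stronger than the old bond to bromine and thought bromide the more comfortable carrier of charge. A transition state of such a step should look like the reactants. The bond to bromine was therefore expected to be stretched only in part, and the distance to fluorine was expected to be still long against a finished bond.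

The geometry comes before any energy. At the start of the path the optimised structure has a C3-Br2 distance of 2.01 Å at the reactant end of the path, and at the far end the new bond is reached with an F7-C3 distance of 1.42 Å at the product end of the path. At the saddle point the incoming fluoride stands at an F7-C3 distance of 2.13 Å at the transition state. The forecast of 2.05 Å for F7-C3 came out 0.08 Å too short, which counts as a hit. The departing bromine is found at a C3-Br2 distance of 2.42 Å. For this second length, the forecast of 2.35 Å for C3-Br2 came out 0.07 Å too short, which counts as a hit. The three reacting atoms make an angle F7-C3-Br2 of 168° at the transition state.

How far each bond has come is a question of bond order, and a convention is needed for it: by bond order is meant the Wiberg bond order in the IAO basis, by charge the IAO charge, at B3LYP-D3(BJ)/ma-def2-SVP (with p functions on hydrogen). The calculation finds F7-C3 with a bond order of 0.22 at the transition state and C3-Br2 with a bond order of 0.53. On the scale between the two ends of the path, F7-C3 has covered 27% of the way to its product bond order, while C3-Br2 has covered 43% of the way to its product bond order. In the mean, on average the two forming and breaking bonds stand at 35% of their change in bond order. As to where the saddle point lies along the path, the blind forecast that the transition state would be early holds: this is an early transition state.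

There remain the energies, and their convention is stated once: what follows is electronic energy at ωB97M-V/def2-TZVP on geometries from B3LYP-D3(BJ)/ma-def2-SVP (with p functions on hydrogen) in a conductor-like polarizable continuum model of acetonitrile wherever nothing else is named, with each barrier counted from the complex of the two partners; the geometries were optimised in that medium too. The two minima that the path joins are separated by a reaction energy of -28.9 kcal/mol in electronic energy between the minima at the two ends of the path at ωB97M-V/def2-TZVP//B3LYP-D3(BJ)/ma-def2-SVP (with p functions on hydrogen) in a conductor-like polarizable continuum model of acetonitrile. A look across functionals shows the spread of the barrier: keeping the structures of the saddle point and of the minima on both sides as B3LYP-D3(BJ)/ma-def2-SVP (with p functions on hydrogen) gave them, the barrier in electronic energy above the complex of the two partners in a conductor-like polarizable continuum model of acetonitrile is 7.6 kcal/mol at B3LYP-D3(BJ)/ma-def2-SVP (with p functions on hydrogen), 8.3 kcal/mol at M06-2X/def2-TZVP, 5.9 kcal/mol at PBE0-D3(BJ)/def2-TZVP, 8.7 kcal/mol at ωB97X-D/def2-TZVP and 7.1 kcal/mol at ωB97M-V/def2-TZVP. The climb from the complex to the saddle point comes out as a 7.1 kcal/mol barrier in electronic energy above the complex of the two partners at ωB97M-V/def2-TZVP//B3LYP-D3(BJ)/ma-def2-SVP (with p functions on hydrogen) in a conductor-like polarizable continuum model of acetonitrile. On the height of the climb, the blind forecast of 11.0 kcal/mol for the barrier in electronic energy above the complex of the two partners at ωB97M-V/def2-TZVP//B3LYP-D3(BJ)/ma-def2-SVP (with p functions on hydrogen) in a conductor-like polarizable continuum model of acetonitrile came out 3.9 kcal/mol too high.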